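`O=[N+]([O-])c1cccc(-[n:2]2[c:8](=O)[o:5][c:4](-c3ccccc3)[n:3]2)c1`

No atoms that stand apart have to be joined here; what has to be broken is two bonds, C4-O5 and N2-C8, in `O=[N+]([O-])c1cccc(-[n:2]2[c:8](=O)[o:5][c:4](-c3ccccc3)[n:3]2)c1>>O=[C:8]=[O:5].O=[N+]([O-])c1cccc([N-:2][N+:3]#[C:4]c2ccccc2)c1`. The step drawn here, read from left to right, is a loss of carbon dioxide from a 1,3,4-oxadiazol-2(3H)-one to a nitrile imine.

The reactant is a single molecule. Its five-membered ring holds two nitrogens, two carbons and one oxygen. Around that ring the labels run N2, N3, C4, O5, C8 and back to N2. N2 and N3 are neighbours, and N2 carries the aryl substituent, a benzene ring with a nitro group meta to the point of attachment. N3 bears no substituent. C4 stands between N3 and O5 and carries an unsubstituted phenyl group. C8 stands between O5 and N2 and carries the carbonyl oxygen, which lies outside the ring. None of the bonds within the nitro group, the aryl ring or the phenyl group changes as drawn.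

Breaking C4-O5 parts the ring between C4 and O5, and breaking N2-C8 parts it between N2 and C8. The ring atoms thus fall into two sets. One set, C8 and O5 with the carbonyl oxygen, is carbon dioxide: C8-O5 rises to a double bond, and C8 bears two double bonds to oxygen. The other set, N2, N3 and C4 with their substituents, is an open chain: C4-N3, a double bond in the ring, is a triple bond here. C4 bears the phenyl group and that triple bond, N3 has a formal positive charge, and N2 has a formal negative charge and keeps the aryl group.

Both barriers count from the reactant at its lowest located minimum, at B3LYP-D3(BJ)/def2-SVP in the gas phase, with geometries and harmonic frequencies of that level; in this class one molecule passes through the saddle point. The energy that vibrations keep at absolute zero, the zero-point energy, differs between starting point and saddle point: that difference is added. 52.4 kcal/mol in electronic energy, 49.1 kcal/mol with zero-point energy: a correction of -3.3 kcal/mol. 83 reactions counted for the class: a median correction of -3.3 kcal/mol, four in five between -3.6 kcal/mol and -3.0 kcal/mol. Taking 3.3 kcal/mol off the electronic barrier of each of these reactions gave the one with zero-point energy to within 0.3 kcal/mol in at least four cases in five: the margin to keep. Here: 49.1 kcal/mol with the median correction, 49.1 kcal/mol by the calculation: 0.0 kcal/mol apart, inside the margin.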